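Notes to self on `C=[C:2](N)[NH:1][CH2:3][NH:7]C(C)C>>C=[C:2](N)[NH:7]C(C)C.[NH:1]=[CH2:3]`. The forecaster pictured a four-centre exchange on seeing the structures, and it reasoned that the orbitals in the plane of such a small ring would be poorly aligned. The forecaster expected a costly step for that reason, and it thought that the polar fragments would help only somewhat. The forecaster argued that the amino group on C2 would push electron density into C2, so that C2 should be a reluctant partner for N7. It reasoned that the bare methylene C3 would have nothing to stabilise the developing imine. The forecaster expected the products to lie above the reactant, since two sigma bonds would be traded for one sigma and one pi bond. The forecaster inferred that the transition state should therefore look like the products. It expected C3-N7 to be stretched a long distance. It expected N1-C2 to be stretched by a smaller amount, because the forecaster thought that conjugation would support that bond.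

Now what I can read off the drawing myself. In the reactant `C=[C:2](N)[NH:1][CH2:3][NH:7]C(C)C`, N1 sits between C2 and C3, and C3 carries N7, which bears the isopropyl group. In the products `C=[C:2](N)[NH:7]C(C)C` and `[NH:1]=[CH2:3]`, N7 is bonded to C2, and N1 and C3 make up the small imine. So N7-C2 forms, N1-C2 breaks, C3-N7 breaks, and C3-N1 rises to a double bond. The reacting atoms N7, C2, N1 and C3 form a ring of four atoms at the transition state.

Geometry comes next. The saddle point shows lengths of 1.61 Å for N7-C2 and 1.90 Å for N1-C2 and 1.51 Å for C3-N7 at the transition state. On the two breaking bonds: C3-N7 at the transition state, 1.51 Å, is shorter than N1-C2, 1.90 Å.

A word on definitions for the bonding numbers: the charges are IAO charges and the bond orders are of Wiberg's kind, in the IAO basis, at B3LYP-D3(BJ)/def2-SVP on the data set's geometries. The calculation gives N7-C2 with a bond order of 0.74 at the transition state, N1-C2 with a bond order of 0.50 and C3-N7 with a bond order of 0.90. The bond inside the imine fragment appears as C3-N1 with a bond order of 1.09. On how much each has changed: N7-C2 has made 68% of its change in bond order, and N1-C2 has made 52% of its change in bond order. For the third bond, C3-N7 has made 15% of its change in bond order. Comparing it with its neighbours: at the transition state, N7-C2 is further along than C3-N7, and at the transition state, C3-N7 is less advanced than N1-C2. As an overall figure, on average the three forming and breaking bonds stand at 45% of their change in bond order at the transition state. The charges in the ring come out as N1 with a charge of -0.61 e and C2 with a charge of 0.27 e.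

Now the energies, with the convention stated once: energies are given in electronic energy at B3LYP-D3/TZVP in the gas phase, unless something else is named, and a barrier is counted from the reactant as the data set optimised it on its own. Bond orders and charges are ours, at B3LYP-D3(BJ)/def2-SVP on the geometries of the RGD1 data set; the energies are that set's own, at B3LYP-D3/TZVP; the set assigned the saddle point to this reaction with a trained classifier, and it reports no path followed from it at a DFT level. For the forward direction the calculation gives a barrier of 73.5 kcal/mol in electronic energy at B3LYP-D3/TZVP in the gas phase (above the reactant as the data set optimised it on its own). Between the two sides it gives a reaction energy of 18.0 kcal/mol in electronic energy at B3LYP-D3/TZVP in the gas phase (between the molecules of the two sides, each as the data set optimised it on its own). For the way back it gives a reverse barrier of 55.5 kcal/mol in electronic energy at B3LYP-D3/TZVP in the gas phase (above the separate products, each as the data set optimised it on its own).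

Verdicts, item by item. On the height of the climb: the blind forecast of 38.0 kcal/mol for the barrier in electronic energy at B3LYP-D3/TZVP in the gas phase (above the reactant as the data set optimised it on its own) was 35.5 kcal/mol too low. On the character of the saddle point: the blind forecast that the transition state would be late does not hold: the saddle point is central. On the bond from C2 to the leaving nitrogen: the blind forecast of 1.85 Å for N1-C2 at the transition state was 0.05 Å too short, which counts as a hit. On the bond from the methylene carbon to N7: the forecast of 2.05 Å for C3-N7 was 0.54 Å too long.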